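`O=C[C:1]1=[C:8](c2ccccc2)[CH2:5][O:3][C:4](=O)[CH2:6]1>>O=C[C:1]([C:8](c1ccccc1)=[CH2:5])=[CH2:6].O=[C:4]=[O:3]`

`O=[C:4]1[CH2:6][C:1](C(F)(F)F)=[C:8](c2ccccc2)[CH2:5][O:3]1>>O=[C:4]=[O:3].FC(F)(F)[C:1](=[CH2:6])[C:8](c1ccccc1)=[CH2:5]`

Taken from left to right as drawn, the one reaction is a retro-hetero-Diels-Alder loss of carbon dioxide from a 3,6-dihydro-2-pyranone to a diene and so is the other.

The formyl member and the trifluoromethyl member differ in one place: the group on C1, a formyl group in the formyl member and a trifluoromethyl group in the trifluoromethyl member. On the left-hand side of each reaction stands one molecule, a six-membered ring with an ester inside it. Read round that ring from the changed group, the atoms are C1, C8, C5, O3, C4 and C6; C4 carries the carbonyl oxygen and C8 a phenyl ring. On the right-hand side stand two molecules, and the ring is gone. One is carbon dioxide, built from C4, O3 and the carbonyl oxygen. The other is an open-chain diene with the carbons C6, C1, C8 and C5 in a row. The same two bonds break in both members: C6-C4 and C5-O3. C6-C1 rises to a double bond, C8-C5 rises to a double bond and O3-C4 rises to a double bond, while C1-C8 drops to a single bond. The changed group is bonded to C1 on both sides, and so it sits directly on an atom whose bonds change. C1 holds neither broken bond: its neighbour C6 holds one of them, and C5, two bonds away from C1, holds the other. In the diene, C1 is an inner carbon of the chain.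

The level B3LYP-D3(BJ)/def2-SVP and electronic energy are common to the four reaction energies; either member's reaction energy is a difference between the separate, relaxed molecules of the two sides: right-hand side less left-hand side; lower means further towards the negative; at 1.0 kcal/mol or less apart, two reaction energies are too close to call; reactants and products keep their gas-phase structures, and the solvent model is applied to these in a single-point calculation.

The reaction energies in the gas phase are 6.1 kcal/mol (the formyl member) and 3.2 kcal/mol (the trifluoromethyl member): the trifluoromethyl member is lower in reaction energy by 2.9 kcal/mol.

In a conductor-like polarizable continuum model of acetonitrile, 10.6 kcal/mol is computed as the reaction energy of the formyl member, 7.2 kcal/mol as that of the trifluoromethyl member; the two differ by 3.4 kcal/mol, with the trifluoromethyl member the lower.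

The difference, the trifluoromethyl member's reaction energy less the formyl member's, is what a formal exchange would cost or give: the trifluoromethyl member's reaction forwards together with the formyl member's backwards.

As the medium changes, the formyl member's reaction energy shifts by +4.5 kcal/mol, the trifluoromethyl member's by +4.0 kcal/mol; that takes the difference from -2.9 kcal/mol to -3.4 kcal/mol: a change of 0.5 kcal/mol.

For this class the count runs over 300 pairs, which draw on 247 reactions: 0.5 kcal/mol is the median size of a difference's change, 3.2 kcal/mol that of a reaction energy's shift; in eight pairs out of ten the change is 1.0 kcal/mol or less; a lower member is named in the gas phase in 215 pairs; in the conductor-like model of acetonitrile that member stays lower in 198, gives way in 1, and the call is too close in 16; this pair is part of that count.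

For a pair of the class that was not counted, carry the difference in the gas phase over unchanged; eight times out of ten the difference in the conductor-like model of acetonitrile lies within 1.0 kcal/mol of that; in 198 of the 215 ranked pairs the lower member stays the same; single reaction energies are shifted at least twice as much, 3.2 kcal/mol against 0.5 kcal/mol in the median; the 1.0 kcal/mol reflects how the differences scatter, not how accurate the continuum model is.

Held against that rule, this pair's difference changes by 0.5 kcal/mol, within the rule's 1.0 kcal/mol; in the gas phase as in the conductor-like model of acetonitrile, the lower reaction energy belongs to the trifluoromethyl member.

How often such an estimate holds was counted on some computed cases of the class; for further cases it may hold less often.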